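`C[N+:6](C)([O-:7])[CH2:1]/[CH:4]=[CH:5]/C1CC1>>C[N:6](C)[O:7][C@@H:5](C1CC1)[CH:4]=[CH2:1]`

`C[N+:6](C)([O-:7])[CH2:1]/[CH:4]=[CH:5]/C1OCCO1>>C[N:6](C)[O:7][C@@H:5](C1OCCO1)[CH:4]=[CH2:1]`

The pair shown is made of two reactions of a single class: each time, from left to right as drawn, a [2,3]-Meisenheimer rearrangement of an allylic amine oxide.

The cyclopropyl member and the 1,3-dioxolan-2-yl member share one reacting frame. On the left-hand side of each stands an amine oxide: N6 carries a positive charge, two methyl groups, the negatively charged O7 and the methylene carbon C1, and C1 is joined to C4, which is double-bonded to C5. On the right-hand side of each stands a product with no formal charges: a dimethylamino group on O7, O7 on C5, and a terminal vinyl group made of C4 and C1. The right-hand side has a new bond, C5-O7, which the left-hand side lacks. C1-N6 is lost. C4-C1 rises to a double bond, and C5-C4 drops to a single bond. One group is changed. The cyclopropyl member carries a three-membered carbon ring, joined through one ring carbon; the 1,3-dioxolan-2-yl member carries a five-membered ring with two oxygens, joined through the carbon between them. On the left-hand side that group sits directly on C5, an alkene carbon. On the right-hand side it sits on C5 again, which now also holds O7, C4 and a hydrogen.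

What is compared throughout is the reaction energy at B3LYP-D3(BJ)/def2-SVP in the gas phase; a reaction energy is, for both members, the difference between the reactant and the product, each at its lowest located minimum, left-hand side subtracted from right-hand side; two reaction energies within 1.0 kcal/mol of each other are too close to call; otherwise the more negative one is named as the lower; the structures of reactants and products were optimised once, at B3LYP-D3(BJ)/def2-SVP, and their harmonic frequencies come from that level too; in the free energies the temperature is 298.15 K and each molecule is an ideal gas at 1 atm.

For the reaction energy in electronic energy the calculation returns -14.2 kcal/mol for the cyclopropyl member and -16.5 kcal/mol for the 1,3-dioxolan-2-yl member; the difference comes to 2.3 kcal/mol, and the lower value belongs to the 1,3-dioxolan-2-yl member.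

The cyclopropyl member's reaction energy in free energy amounts to -15.9 kcal/mol, the 1,3-dioxolan-2-yl member's to -18.9 kcal/mol: a difference of 3.0 kcal/mol, and the 1,3-dioxolan-2-yl member lies lower.

The 1,3-dioxolan-2-yl member's reaction energy less the cyclopropyl member's equals the energy of an exchange on paper, in which the 1,3-dioxolan-2-yl member's reaction runs forwards and the cyclopropyl member's backwards.

The cyclopropyl member's reaction energy shifts by -1.7 kcal/mol between electronic energy and free energy; the 1,3-dioxolan-2-yl member's shifts by -2.4 kcal/mol; the difference between the two changes by 0.7 kcal/mol, from -2.3 kcal/mol to -3.0 kcal/mol.

The count for this class covers 128 pairs built from 81 reactions: this change of the kind of energy shifts a reaction energy by 1.8 kcal/mol and the difference within a pair by 0.4 kcal/mol, median sizes; in eight pairs out of ten the difference changes by at most 0.8 kcal/mol; of 81 pairs with a lower member in electronic energy, that member is still the lower in free energy in 70, the other one in none, and the call is too close in 11; this pair was itself counted for the class.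

In the case of one more pair from this class, estimate the difference in free energy by the one in electronic energy; eight times out of ten the two lie within 0.8 kcal/mol; of the 81 ranked pairs the ranking survives in 70; a difference changes by 0.4 kcal/mol in the median, a reaction energy on its own shifts by 1.8 kcal/mol: at least twice as much; agreement between the two settings is counted; the accuracy of the harmonic treatment is a separate matter.

This pair's own difference changes by 0.7 kcal/mol between the two settings, within the rule's 0.8 kcal/mol; in electronic energy as in free energy, the lower reaction energy belongs to the 1,3-dioxolan-2-yl member.

How often such an estimate holds was counted on some computed cases of the class; for further cases it may hold less often.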